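`F/[CH:8]=[CH:2]/[CH:9]=[CH2:5].O=C/[CH:3]=[CH:4]/C(F)(F)F`

The ring in which everything changes at the saddle point has six atoms: C5, C9, C2, C8 from the diene and C4, C3 from the alkene. The diene is `F/[CH:8]=[CH:2]/[CH:9]=[CH2:5]`, with fluorine on C8 and a plain methylene end at C5. The alkene partner is `O=C/[CH:3]=[CH:4]/C(F)(F)F`, with the aldehyde group on C3 and the trifluoromethyl group on C4. The product is `O=C[C@@H:3]1[CH2:5][CH:9]=[CH:2][C@@H:8](F)[C@H:4]1C(F)(F)F`.

Reading the bonds off the drawings: C5-C3 forms and C8-C4 forms, two new bonds. C9-C2 rises to a double bond. C5-C9 drops to a single bond, C2-C8 drops to a single bond, and C3-C4 drops to a single bond. So the fluorine-bearing carbon ends up next to the carbon with the trifluoromethyl group, and the methylene end is joined to the carbon with the aldehyde group. The transition state is the exo one, with the diene s-cis.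

Note to self on how the numbers are built: the saddle point and the minima on both sides were optimised at B3LYP-D3(BJ)/def2-SVP, and every other level is a single point on those geometries.

Questions to keep open. How high is the barrier at the geometry's own level? What does each of the other levels give for it, and which way does each shift go? What does the reaction energy come to alongside?

Convention before any number: what follows is electronic energy at B3LYP-D3(BJ)/def2-SVP in the gas phase wherever nothing else is named, with each barrier counted from the separated molecules. For the climb to the saddle point the calculation finds a 7.8 kcal/mol barrier in electronic energy above the separated molecules at B3LYP-D3(BJ)/def2-SVP in the gas phase. The product side comes out with a reaction energy of -46.5 kcal/mol in electronic energy between the separate, relaxed molecules of the two sides at B3LYP-D3(BJ)/def2-SVP in the gas phase.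

Now the other levels, starting with the two that share a name with the geometry's own. On the same geometries comes a 7.3 kcal/mol barrier in electronic energy above the separated molecules at B3LYP-D3(BJ)/6-31G(d)//B3LYP-D3(BJ)/def2-SVP in the gas phase. Against the home value, going from B3LYP-D3(BJ)/def2-SVP to B3LYP-D3(BJ)/6-31G(d)//B3LYP-D3(BJ)/def2-SVP, in electronic energy in the gas phase, moves the barrier, counted from the separated molecules, by 0.4 kcal/mol, which counts as about the same. Next on my page is a 17.8 kcal/mol barrier in electronic energy above the separated molecules at B3LYP/6-31G(d)//B3LYP-D3(BJ)/def2-SVP in the gas phase. Here going from B3LYP-D3(BJ)/def2-SVP to B3LYP/6-31G(d)//B3LYP-D3(BJ)/def2-SVP, in electronic energy in the gas phase, raises the barrier, counted from the separated molecules, by 10.0 kcal/mol. Its reaction side is a reaction energy of -37.6 kcal/mol in electronic energy between the separate, relaxed molecules of the two sides at B3LYP/6-31G(d)//B3LYP-D3(BJ)/def2-SVP in the gas phase.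

Then the remaining names in turn. Computed next is a 9.1 kcal/mol barrier in electronic energy above the separated molecules at M06-2X/6-31G(d)//B3LYP-D3(BJ)/def2-SVP in the gas phase. For that one, going from B3LYP-D3(BJ)/def2-SVP to M06-2X/6-31G(d)//B3LYP-D3(BJ)/def2-SVP, in electronic energy in the gas phase, raises the barrier, counted from the separated molecules, by 1.4 kcal/mol. After it stands a 10.9 kcal/mol barrier in electronic energy above the separated molecules at PBE0-D3(BJ)/def2-TZVP//B3LYP-D3(BJ)/def2-SVP in the gas phase, and going from B3LYP-D3(BJ)/def2-SVP to PBE0-D3(BJ)/def2-TZVP//B3LYP-D3(BJ)/def2-SVP, in electronic energy in the gas phase, raises the barrier, counted from the separated molecules, by 3.1 kcal/mol. The final entry is a 15.6 kcal/mol barrier in electronic energy above the separated molecules at ωB97X-D/6-311+G(d,p)//B3LYP-D3(BJ)/def2-SVP in the gas phase. As for its shift, going from B3LYP-D3(BJ)/def2-SVP to ωB97X-D/6-311+G(d,p)//B3LYP-D3(BJ)/def2-SVP, in electronic energy in the gas phase, raises the barrier, counted from the separated molecules, by 7.8 kcal/mol.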